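Take `N1[C@@H:13]2[CH:11]=[CH:14][CH2:9][C@H:5]12>>N1[CH:13]=[CH:11][CH:14]=[CH:9][CH2:5]1` as the first reaction and `CC[C:6]1([O:3][CH:1]=O)C[CH:2]1C>>CC[C:6](C[CH:2](C)[CH:1]=O)=[O:3]` as the second reaction. Each drawing opens with a three-membered ring, and each closes with that ring gone.

The first reaction starts from a fused ring system of five carbons and a nitrogen. What goes in is `N1[C@@H:13]2[CH:11]=[CH:14][CH2:9][C@H:5]12`. A three-membered ring holds the nitrogen, C13 and C5. A five-membered carbon ring runs through C13, C11, C14, C9 and C5, and the two rings share the edge C13-C5. Within the carbon ring, C11 and C14 are joined by the one double bond of the molecule. C9 is the methylene carbon of that ring and carries H9 beside its other hydrogen. The remaining ring carbons each carry a hydrogen, and the nitrogen carries a hydrogen too.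

Two things happen at the hydrogen and the shared edge. H9 moves from C9 to C5: C9-H9 breaks and C5-H9 forms. C13-C5 breaks in the same step, and with the shared edge gone the two rings open into a single six-membered ring of the nitrogen and five carbons. Around that ring the double bonds change places: C9-C14 rises to a double bond, C14-C11 drops to a single bond, and C11-C13 rises to a double bond. The six atoms C5, H9, C9, C14, C11 and C13 form a ring at the transition state.

What comes out is `N1[CH:13]=[CH:11][CH:14]=[CH:9][CH2:5]1`. The nitrogen keeps its bonds to C13 and to C5, and it now stands in a six-membered ring, directly attached to a double bond at C13. C5 has become a methylene carbon beside the nitrogen, and it holds the former H9. The product has two double bonds in a row along the ring where the reactant had a single double bond.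

The level is ωB97M-V/def2-TZVP on geometries from B3LYP-D3(BJ)/def2-SVP in the gas phase throughout; each barrier is counted from the minimum at the reactant end of the path. Zero-point and thermal terms come from a frequency calculation at B3LYP-D3(BJ)/def2-SVP, at 298.15 K. The barrier of the first reaction, kind by kind, in kcal/mol: 59.3 (electronic energy), 55.4 (with zero-point energy), 55.6 (enthalpy), 55.2 (free energy, harmonic, 1 atm), 55.2 (free energy, low modes after Grimme, 1 M).

The second reaction starts from a three-membered ring of carbon atoms alone, with an ester group on it. What goes in is `CC[C:6]1([O:3][CH:1]=O)C[CH:2]1C`. The ring holds C6, C2 and an unlabelled methylene carbon. C6 bears an ethyl group and the oxygen O3, and O3 leads on to C1, the carbon of the ester group, which carries a hydrogen and a doubly bonded oxygen. C2 bears a methyl group and a hydrogen. Every hydrogen of this molecule sits on carbon: on the ethyl group, the methyl group, the ring methylene carbon, C2 and C1.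

The changes here run among carbon and oxygen. C2-C6 breaks, and the ring opens. C1-O3 breaks, which takes C1 off the oxygen. C2-C1 forms, and C1 now sits on C2. C6-O3 rises to a double bond. The atoms C1, C2, C6 and O3 form a ring of four atoms at the transition state.

What comes out is `CC[C:6](C[CH:2](C)[CH:1]=O)=[O:3]`, an open chain. The ester group has gone; in its place stand a ketone at C6 and an aldehyde at C1. The unlabelled methylene carbon links C6 to C2, and C2 keeps its methyl group.

The barrier of the second reaction, kind by kind, in kcal/mol: 63.8 (electronic energy), 61.4 (with zero-point energy), 61.5 (enthalpy), 60.6 (free energy, harmonic, 1 atm), 61.2 (free energy, low modes after Grimme, 1 M). A move of the standard state from 1 atm to 1 M changes neither free-energy barrier: one species goes in and one saddle point comes out in each reaction. What is left of the last step once the standard state is set aside, 0.0 in the first reaction and +0.6 kcal/mol in the second, is the low modes' treatment after Grimme.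

Both drawings hold a three-membered ring, and in both a bond of that ring breaks. In one drawing that ring holds a nitrogen and two carbons, in the other three carbons. One reaction ends in a six-membered ring, the other in an open chain with two carbonyl groups. One carries a hydrogen from carbon to carbon; the other carries a carbon from an oxygen to a carbon.

Laid side by side as drawn, in the first reaction a hydrogen is among the atoms whose bonds form or break, in the second reaction none is; both start from one molecule and end as one; the two are paired because their electronic barriers lie within 5.0 kcal/mol, their heavy atoms within three, they share no molecule and are not of one class. In electronic energy the second reaction's barrier is the higher by 4.5 kcal/mol, in free energy (low modes after Grimme, 1 M) by 6.0 kcal/mol: the gap has grown by 1.5 kcal/mol. Zero-point energy gives -1.5, the step to enthalpy +0.1, the step to free energy +0.5 and the last step -0.6 kcal/mol to the first reaction's barrier less the second's; a plus raises the first reaction's barrier against the second's. The largest of the four parts is that of zero-point energy; among pairs of this kind (a hydrogen at the changing bonds in one reaction alone; both from one molecule to one) chosen as this one is, computed alike, in which one step leads at all, it is that step in 74 of every 100. Adding zero-point energy moves the first reaction's barrier by -3.9 and the second reaction's by -2.4 kcal/mol: the first reaction's step is the lower.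

C9-H9, the bond that breaks at H9, joins that hydrogen to the methylene carbon C9, which stands between C14 and C5 in the carbon ring as drawn. Before anything changes the first reaction has seven bonds to hydrogen as drawn, the second twelve. Above 2,500 cm-1 the first reaction has seven modes in the reactant and six at the saddle point, the second twelve and twelve; in both the first count equals the number of bonds to hydrogen atoms; C9-H9, the one bond to hydrogen that breaks in the first reaction, stands beside one such mode that is missing at its saddle point; the second reaction has no bond to hydrogen that breaks and keeps every such mode. Of the two zero-point steps the modes above 2,500 cm-1 give -4.3 in the first reaction and -0.1 kcal/mol in the second, the lower in the first reaction; all other modes together give +0.4 in the first and -2.3 kcal/mol in the second. In this pair, as in 79 of 100 of its kind, the lower zero-point step is that of the reaction with a hydrogen among the atoms whose bonds form or break; here every pair of the kind is counted, whichever step leads, and only the two zero-point steps are compared. Stretches of bonds to hydrogen make up the modes above 2,500 cm-1; the first reaction's saddle point has one such stretch fewer than the reactant, that of the bond to hydrogen that breaks, and that stretch's zero-point energy comes off the barrier; all other modes together close again 2.7 kcal/mol of the gap of 4.2 kcal/mol that the modes above 2,500 cm-1 put between the two zero-point steps.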